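`C[C:2]1=[C:5](C)[NH:3][CH2:6][CH2:9]O1`

Two methyl groups sit on the reacting double bond of the ring, one on C2 and one on C5; C2 also carries the ring oxygen, and C5 is bonded to N3: `C[C:2]1=[C:5](C)[NH:3][CH2:6][CH2:9]O1>>C[C@:2]1(/[C:5](C)=[NH+:3]\[CH2-:6])O[CH2:9]1`. A carbon-carbon bond forms, a carbon-carbon bond breaks, a carbon-nitrogen single bond becomes a double bond and a carbon-carbon double bond becomes a single bond: this pattern the step shares with the other members of its class, steps that start from one molecule, all from a public data set, all recomputed at one level. Of a structure only the changing bonds, and which of them have an atom in common, decide on membership; 9 non-hydrogen atoms is the largest member's size. The reactant is one neutral molecule with a six-membered ring made up of five labelled atoms and the oxygen. N3 bears one hydrogen and links C5 to the methylene carbon C6. C6 is bonded to a second methylene carbon, C9, and C9 is bonded to the oxygen. In the step C9-C6 breaks, which opens the six-membered ring between its two methylene carbons. C9-C2 forms, and C2-C5 drops to a single bond. New in the product is a three-membered ring of two carbons and one oxygen. C2, a stereocentre as drawn, belongs to that ring and bears an open chain through C5. The carbon-nitrogen double bond of the product stands at C5. N3 bears a formal positive charge, and C6, now a methylene end, bears a formal negative charge. The two barriers are taken from the minimum at the reactant end of the path; one level serves throughout, B3LYP-D3(BJ)/def2-SVP in the gas phase, for geometries and harmonic frequencies too; in this class one molecule passes through the saddle point. Zero-point energy is what a molecule's vibrations keep at absolute zero; a barrier takes in its change from starting point to saddle point. A correction of -3.4 kcal/mol leads from this step's barrier of 86.5 kcal/mol in electronic energy to 83.1 kcal/mol with zero-point energy. Counted over 36 of the class's steps, the correction has a median of -2.8 kcal/mol; the middle four fifths reach from -3.6 kcal/mol to -1.4 kcal/mol; the step told here lies inside that range. To estimate a further step of this class, take 2.8 kcal/mol off its electronic barrier and expect to be within 1.4 kcal/mol, as for at least four in five counted steps. Checked on this step itself: 83.7 kcal/mol from the rule, 83.1 kcal/mol from the calculation, a distance of 0.6 kcal/mol, inside the margin.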